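What happens when this open chain closes, and how high is the barrier on the way?

Let us start with the drawing and read it slowly: `FC(F)(F)C(F)(F)[C:2](CCC/[CH:5]=[CH:9]/[CH:3]=[CH2:6])=[CH2:1]>>FC(F)(F)C(F)(F)[C@:2]12CCC[C@@H:5]1[CH:9]=[CH:3][CH2:6][CH2:1]2`. C2 carries the perfluoroethyl group and also the three-carbon tether, and it is doubly bonded to the methylene end C1. The other end of that tether is C5, which bears a hydrogen and is doubly bonded to C9. C9 is joined to C3, and C3 is doubly bonded to the methylene end C6.

The step drawn here, read from left to right, is an intramolecular Diels-Alder reaction.

Two bonds form, C6-C1 and C5-C2. C1-C2, C9-C5 and C6-C3 each drop to a single bond, and C3-C9 rises to a double bond. The drawn product has a six-membered ring fused to a five-membered ring. C2 ends up bonded to four carbons.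

What would one expect from these structures alone? The forecaster reasoned that the perfluoroethyl group should pull electrons from the alkene and make C1 the more electrophilic end. It also expected the closure onto C2 to be the harder one, since that carbon becomes quaternary. So C6-C1 was expected to change ahead of C5-C2. The forecaster concluded that no intermediate should appear, so that the path would run in one stage. The forecaster judged the terminal diene to be sluggish and the quaternary carbon to be costly, and it thought the perfluoroethyl group would help only in part. With both new bonds still long, the transition state should be central.

Now to the calculation. Barriers are counted from the minimum at the reactant end of the path; unless something else is named they are given in electronic energy, in the gas phase, at B3LYP-D3(BJ)/def2-SVP. The charges are IAO charges and the bond orders are of Wiberg's kind, in the IAO basis.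

Look at the two forming bonds, C6-C1 and C5-C2, near the start of the stretch. 1% into the stretch of the path in which the bonds change, the electronic energy at B3LYP-D3(BJ)/def2-SVP in the gas phase stands at 8.9 kcal/mol above the minimum at the reactant end of the path; C6-C1 is 2.80 Å long (bond order 0.05), C5-C2 is 2.66 Å long (0.05).

Where does the transition state lie? The transition state comes at 49% of the stretch of the path in which the bonds change. The blind forecast that the transition state would be central does not hold: judged by how far the bond changes have come, the transition state is early.

How high is that saddle point? The calculation arrives at a barrier in electronic energy above the minimum at the reactant end of the path at B3LYP-D3(BJ)/def2-SVP in the gas phase that comes to 18.8 kcal/mol. Beside it stands a barrier in electronic energy above the minimum at the reactant end of the path at ωB97M-V/def2-TZVP//B3LYP-D3(BJ)/def2-SVP in the gas phase that comes to 23.2 kcal/mol. On the height, the blind forecast of 25.0 kcal/mol for the barrier in electronic energy above the minimum at the reactant end of the path at B3LYP-D3(BJ)/def2-SVP in the gas phase lies 6.2 kcal/mol over the calculated value.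

Now the sequence of the new bonds. C6-C1 reaches half of its change at 55% of the stretch of the path in which the bonds change, and C5-C2 reaches half of its change at 60% of that stretch. The blind forecast that C6-C1 would change before C5-C2 along the path stays open: the calculation does not settle it. The forecast that the path would run in one stage holds: the path has a single stage.

Now read C6-C1 and C5-C2 once more, near the close of the stretch. 98% into the stretch of the path in which the bonds change, the electronic energy at B3LYP-D3(BJ)/def2-SVP in the gas phase stands at 16.8 kcal/mol below the minimum at the reactant end of the path; C6-C1 is 1.63 Å long (bond order 0.96), C5-C2 is 1.74 Å long (0.87).

The point at 98% of that stretch is not the path's end: its energy stands 12.0 kcal/mol above the minimum at the product end of the path. The whole step has a -28.8 kcal/mol reaction energy in electronic energy between the minima at the two ends of the path at B3LYP-D3(BJ)/def2-SVP in the gas phase.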